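A: How high is the barrier of this step, and how far does the number differ from one level of theory to another?

B: Begin with the ring of atoms in which the bonds change: at the saddle point it has five atoms, and the reaction as drawn shows where each of them comes from: `[CH:5]#[N+:9][NH-:8].COC(=O)OC[C:1]#[CH:3]>>COC(=O)OC[c:1]1[cH:5][n:9][nH:8][cH:3]1`. The step drawn here, read from left to right, is a 1,3-dipolar cycloaddition of a nitrile imine to an alkyne.

Read the left side slowly. C5, N9 and N8 belong to `[CH:5]#[N+:9][NH-:8]`: C5 and N9 are joined by a triple bond, N9 carries the positive charge, and N8 carries the negative charge and a hydrogen. C1 and C3 belong to `[CH:3]#[C:1]COC(=O)OC`: they too are joined by a triple bond, C3 is the end carbon with its hydrogen, and C1 holds the methylene that leads to the methyl carbonate group. Two bonds form, C5-C1 and N8-C3. On the right these atoms all stand in one ring, in which C5-N9, N9-N8 and C1-C3 are ring bonds, and the chain on C1 comes through untouched.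

So two questions are open. How high does the path climb on the way to the saddle point? And how much energy separates the two sides?

The saddle point and the minima on both sides were optimised at B3LYP-D3(BJ)/def2-SVP, and each other level named here is a single point on those structures. Energies are given in electronic energy at B3LYP-D3(BJ)/def2-SVP in the gas phase and a barrier is counted from the separated molecules, unless something else is named. The climb comes out as a 4.8 kcal/mol barrier in electronic energy above the separated molecules at B3LYP-D3(BJ)/def2-SVP in the gas phase. Between the two sides the calculation finds a reaction energy of -113.8 kcal/mol in electronic energy between the separate, relaxed molecules of the two sides at B3LYP-D3(BJ)/def2-SVP in the gas phase.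

Now take the first single point, on the same structures. For the saddle point it gives a 5.8 kcal/mol barrier in electronic energy above the separated molecules at PBE0-D3(BJ)/def2-TZVP//B3LYP-D3(BJ)/def2-SVP in the gas phase. For the two sides it gives a reaction energy of -117.6 kcal/mol in electronic energy between the separate, relaxed molecules of the two sides at PBE0-D3(BJ)/def2-TZVP//B3LYP-D3(BJ)/def2-SVP in the gas phase. Set against B3LYP-D3(BJ)/def2-SVP, PBE0-D3(BJ)/def2-TZVP//B3LYP-D3(BJ)/def2-SVP moves the barrier, counted from the separated molecules, by 1.0 kcal/mol: the two values count as about the same; both barriers are in electronic energy in the gas phase.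

The second single point remains. Its value for the saddle point is a 9.6 kcal/mol barrier in electronic energy above the separated molecules at ωB97X-D/def2-TZVP//B3LYP-D3(BJ)/def2-SVP in the gas phase. Its value for the two sides is a reaction energy of -113.9 kcal/mol in electronic energy between the separate, relaxed molecules of the two sides at ωB97X-D/def2-TZVP//B3LYP-D3(BJ)/def2-SVP in the gas phase. Set against B3LYP-D3(BJ)/def2-SVP, ωB97X-D/def2-TZVP//B3LYP-D3(BJ)/def2-SVP raises the barrier, counted from the separated molecules, by 4.8 kcal/mol; both barriers are in electronic energy in the gas phase.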